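What the forecaster could see in this case were the structures, the bonds that change, the level and the medium; what it could not see was any number of the calculation. The step as drawn is `n1(-c2cc(ccc2)C#N)nnc(-c2[c:3]([Cl:5])ccnc2)n1.[c:7]1(ccccc1)[O-:2]>>[c:3]1(ccncc1-c1nn(nn1)-c1cccc(c1)C#N)[O:2][c:7]1ccccc1.[Cl-:5]`. The change drawn is an attack of an anion at an aromatic carbon that carries a halogen. The substrate carries Cl5 on C3 of a pyridine ring. The ring carbon next to C3 carries a tetrazole ring, and a ring nitrogen of that tetrazole bears a cyanophenyl group. In the phenoxide, O2 sits on C7 and bears the formal negative charge. As drawn, C3-O2 forms and C3-Cl5 breaks.

The forecaster reasoned that the ring nitrogen para to C3 could take up negative charge as the oxygen adds. It thought that the tetrazole ring would also draw charge out of the attacked ring, with the cyanophenyl group pulling on the tetrazole in turn. Phenoxide was expected to be a delocalised and only moderately reactive nucleophile. The forecaster assumed that ion-dipole contacts would bind the two partners, and that forcing the oxygen onto C3 would cost that binding. The forecaster reasoned that entropy would add little, since the two partners would be together from the beginning.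

For the geometry, the forecaster reasoned that the oxygen would have to approach closely before the ring accepted the charge. C3-O2 was expected to be advanced at the transition state and should remain clearly longer than a normal single bond. The forecaster judged chloride to be a good leaving group. The forecaster pictured C3 pyramidalising with the chlorine moving out of the ring plane, and it expected C3-Cl5 to be stretched from its usual length.

Both geometries and energies rest on a neural network potential, OrbMol v2. Counting starts at the complex of the two partners, with gas-phase free energy (Grimme's treatment of low modes, 298 K, 1 atm).

How high is the step? The computation gives a barrier that comes to 12.2 kcal/mol. The blind guess of 13.0 kcal/mol for the barrier lies 0.8 kcal/mol over the calculated value. For the step overall there is a reaction energy that comes to -26.7 kcal/mol from one end of the path to the other, where the products lie together as one complex. The start is one located arrangement of the partners, in one conformer, which need not be the lowest.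

The geometry of the saddle point comes next. Charges and Wiberg bond orders were computed with GFN2-xTB. For the bond between the partners, the transition state shows a C3-O2 bond order of 0.45 at the saddle point and a C3-O2 distance of 1.85 Å at the saddle point. The guess of 1.85 Å for C3-O2 is exactly the calculated value. The product carries C3-O2 at 1.35 Å at the product end.

The bond to chlorine remains. The reactant has C3-Cl5 at 1.72 Å at the reactant end of the path. In the optimised saddle-point structure, C3 and Cl5 have a C3-Cl5 bond order of 0.91 in the transition state and a C3-Cl5 distance of 1.79 Å in the transition structure. The guess of 2.05 Å for C3-Cl5 is 0.26 Å longer than the calculated value. The potential was fitted to ωB97M-V with def2-TZVPD. The energy of the saddle point was lowered by three tenths of a kcal/mol, to agree with DFT on steps of this kind.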